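`c1cc[c:3]([O:4]/[CH:9]=[N:2]/c2ccco2)cc1`

Find two bonds in this reaction, the one to make between C3 and N2 and the one to break between C3 and O4: `c1cc[c:3]([O:4]/[CH:9]=[N:2]/c2ccco2)cc1>>c1cc[c:3]([N:2](c2ccco2)[CH:9]=[O:4])cc1`. As drawn, from left to right, this step is a Chapman rearrangement.

Take the left side with me. What is this molecule? You have a phenyl ring of six carbons, and C3 is the ring carbon that carries O4. The other five ring carbons each carry a hydrogen and no substituent. O4 has two single bonds, one to C3 and one to C9. C9 carries one hydrogen and has a double bond to N2. N2 carries the furan ring, a ring of five atoms, four carbons and one oxygen, and it is joined through the ring carbon next to that ring oxygen. The furan ring has no substituent either, and neither side has a formal charge.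

Where are the reacting atoms? There are four, and they form a chain: C3, O4, C9, N2, in that order. C3 and N2 stand at the two ends of this chain, and those ends are what the new bond joins. At one end, C3-N2 forms. At the other side of C3, C3-O4 breaks. What about the two bonds inside the chain? O4-C9 rises to a double bond and C9-N2 drops to a single bond. Does a bond to hydrogen change? No: C9 keeps its hydrogen. Does a ring open? No: every bond inside the furan ring and inside the phenyl ring stays in place.

And what is new on the right? N2 now bears three carbons, C3 of the phenyl ring, the furan ring carbon and C9, while C9 and O4 make up a formyl group.

Both barriers count from the reactant at its lowest located minimum, at B3LYP-D3(BJ)/def2-SVP, with geometries and harmonic frequencies of that level, as an ideal gas at 298.15 K and 1 atm; in this class one molecule passes through the saddle point. A Gibbs free energy of activation adds to the electronic barrier the changes in zero-point energy, thermal enthalpy and, times minus the temperature, entropy. A correction of -1.5 kcal/mol leads from 47.7 kcal/mol in electronic energy to 46.2 kcal/mol in free energy. 127 reactions of the class are counted: their median correction is -1.0 kcal/mol, and four of five run from -1.7 kcal/mol to -0.5 kcal/mol; here it lies inside that range. What to try on a further reaction of the class: take off 1.0 kcal/mol, allow a margin of 0.7 kcal/mol; at least four cases in five stayed inside that. What the median correction gives here, 46.7 kcal/mol, misses the computed 46.2 kcal/mol by 0.5 kcal/mol: inside the margin.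

How often such an estimate holds was counted on some computed cases of the class; for further cases it may hold less often.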